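In `N#CC/[CH:2]=[S+:3]/[O-:8]`, C2 carries one hydrogen and a cyanomethyl group and is doubly bonded to S3, which bears a formal positive charge and is bonded to the formally negative O8. In `CC(=O)[C:6]#[CH:7]`, C6 and C7 are joined by a triple bond; C6 carries an acetyl group and C7 a hydrogen. The step as drawn is `N#CC/[CH:2]=[S+:3]/[O-:8].CC(=O)[C:6]#[CH:7]>>CC(=O)[C:6]1=[CH:7][C@@H:2](CC#N)[S:3][O:8]1`. The step drawn here, read from left to right, is a 1,3-dipolar cycloaddition of a sulfine (a thiocarbonyl oxide) to an alkyne. This sulfine has two forms, and this step starts from the one with the larger group on carbon across from the oxygen; its barrier and reaction energy count from that form alone. Two bonds form: C2-C7 joins the cyanomethyl-bearing carbon of the sulfine to the hydrogen-bearing end of the alkyne, and O8-C6 joins the oxygen to the acetyl-bearing carbon. C2-S3 drops to a single bond, and C7-C6 is drawn as a double bond in the product `CC(=O)[C:6]1=[CH:7][C@@H:2](CC#N)[S:3][O:8]1`, which carries no formal charges. In that product C2 is a stereocentre with the one configuration drawn, bonded to hydrogen, the cyanomethyl group, S3 and C7. At the saddle point the reacting atoms form a ring of five atoms. The level is B3LYP-D3(BJ)/def2-SVP throughout, and the kind of energy is electronic; barriers are heights above the separated molecules; a solvent model enters by single points alone, on the geometries optimised in the gas phase. This step's barrier stands at 5.7 kcal/mol in the gas phase and at 7.3 kcal/mol in a conductor-like polarizable continuum model of toluene: a change of +1.6 kcal/mol. Across the 695 steps counted in this class, the barrier shifts by a median of +1.7 kcal/mol, in eight of ten steps by +0.9 kcal/mol to +2.3 kcal/mol; this step, itself counted, lies within that span. If a further step of this class is in question, the estimate of the barrier in the conductor-like model of toluene is the value in the gas phase plus 1.7 kcal/mol, in most cases within 0.8 kcal/mol, the span's greatest distance from the median; the margin is on the shift alone, not on how true the continuum model is. Worked through for this step, 5.7 kcal/mol plus 1.7 kcal/mol equals 7.4 kcal/mol; the barrier computed in the conductor-like model of toluene is 7.3 kcal/mol; the two lie 0.1 kcal/mol apart, inside the margin; with nothing added the gap would be 1.6 kcal/mol.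

How often such an estimate holds was counted on some computed cases of the class; for further cases it may hold less often.

The def2-SVP basis is too small for the bonds of oxidised sulfur. On the same geometries the more reliable ωB97M-V/def2-TZVP gives this step a gas-phase barrier of 16.7 kcal/mol.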